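`CC/[N:7]=[C:5](\COC)[N:4](C)[C:9](C)=O`

On the left, an ethyl group sits on N7, a methyl group and an acetyl group sit on N4, and a methoxymethyl group sits on C5, the carbon between the two nitrogens: `CC/[N:7]=[C:5](\COC)[N:4](C)[C:9](C)=O>>CC[N:7](/[C:5](COC)=[N:4]/C)[C:9](C)=O`.

As drawn, from left to right, this step is a 1,3-shift of an acyl group between the two nitrogens of an amidine.

In the reactant, C5 is joined to N7 by a double bond and to N4 by a single bond. N4 has three single bonds, to its methyl group, to C5 and to C9, the carbonyl carbon of the acetyl group. Apart from N4, C9 bears its carbonyl oxygen and a methyl group. Neither nitrogen bears a hydrogen, and neither molecule contains a ring. C5 bears no hydrogen either: its three neighbours are N7, N4 and the methylene carbon of the methoxymethyl group, and that carbon is attached to an ether oxygen that carries a methyl group. Going along the chain from C9, the atoms run N4, C5, N7, and the acetyl group has to get from one end of that chain to the other. The group travels as a unit: C9 keeps its oxygen and its methyl group. The ethyl group stays on N7, the methyl group on N4 and the methoxymethyl group on C5.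

Four bonds change in the step. C9-N7 forms as a new bond and C9-N4 breaks. N4-C5 rises to a double bond, and C5-N7 drops to a single bond. In the product, `CC[N:7]([C:9](C)=O)/[C:5](COC)=[N:4]/C`, N7 bears the acetyl group beside its ethyl group, and N4 bears its methyl group and a double bond to C5.

Electronic energies in the gas phase, barriers from the reactant at its lowest located minimum; both levels on geometries from B3LYP-D3(BJ)/def2-SVP. This step's barrier reads 33.7 kcal/mol at M06-2X/def2-TZVP and 31.9 kcal/mol at ωB97M-V/def2-TZVP, a move by -1.8 kcal/mol. Of its class 49 steps are computed alike: for them that move has a median of -1.7 kcal/mol, and eight of ten lie between -2.0 kcal/mol and -1.3 kcal/mol: this step lies inside that span. In eight of ten or more of these steps the class's median, added to the barrier at M06-2X/def2-TZVP, gave the barrier at ωB97M-V/def2-TZVP to within 0.4 kcal/mol: on a next step of the class computed alike allow for that much. For this step the sum is 32.0 kcal/mol and the barrier at ωB97M-V/def2-TZVP 31.9 kcal/mol: 0.1 kcal/mol apart, within the allowance; without the median added the miss is 1.8 kcal/mol; this step is itself among the 49 steps counted.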